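The bonds to be made in `[CH:9]#[N+:1][NH-:2].CCO[C:4]#[CH:8]>>CCO[c:4]1[nH:2][n:1][cH:9][cH:8]1` are C9-C8 and N2-C4, and none has to be broken outright. The step drawn here, read from left to right, is a 1,3-dipolar cycloaddition of a nitrile imine to an alkyne. The nitrile imine `[CH:9]#[N+:1][NH-:2]` is the parent one: a chain of C9, N1 and N2, with one hydrogen on each end atom, a triple bond C9-N1, a formal positive charge on N1 and a formal negative charge on N2. The alkyne `[CH:8]#[C:4]OCC` is an ethyl ether of a terminal alkyne: the ethoxy oxygen stands on C4, and a single hydrogen stands on C8. The product `CCO[c:4]1[cH:8][cH:9][n:1][nH:2]1` is a pyrazole, a ring of five atoms in the order C4, C8, C9, N1, N2, with the ethoxy group on C4 beside the N-H nitrogen N2, and neither formal charge remains. The barriers told here are electronic energies, all at B3LYP-D3(BJ)/def2-SVP; as its zero a barrier has the separated molecules; a solvent model enters by single points alone, on the geometries optimised in the gas phase. For this step the calculation gives a barrier of 7.2 kcal/mol in the gas phase and of 8.4 kcal/mol in a conductor-like polarizable continuum model of toluene; that makes a shift of +1.2 kcal/mol. Across the 341 steps counted in this class, the median of the shifts is +1.2 kcal/mol, and +0.8 kcal/mol to +1.7 kcal/mol is the span of eight in ten; this step belongs to those counted and lies within that span. For a further step that belongs to this class, add 1.2 kcal/mol to the value in the gas phase, and the result estimates that step's barrier in the conductor-like model of toluene, in most cases within 0.5 kcal/mol, the span's greatest distance from the median; such a margin leaves the continuum model's own error aside. Put to this step, the rule gives 7.2 kcal/mol plus 1.2 kcal/mol, or 8.4 kcal/mol: to the tenth the barrier computed in the conductor-like model of toluene; without the 1.2 kcal/mol of the rule the gap is 1.2 kcal/mol.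

How often such an estimate holds was counted on some computed cases of the class; for further cases it may hold less often.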